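`COc1cccc(/[C:9]([CH:1]=[CH2:6])=[CH:4]/[CH:3]=[C:5]=O)c1`

Reading the drawing from the aryl end, a phenyl ring carrying a methoxy group meta to its point of attachment sits directly on C9, one of the reacting carbons, and the other end of the chain is a ketene: `COc1cccc(/[C:9]([CH:1]=[CH2:6])=[CH:4]/[CH:3]=[C:5]=O)c1>>COc1cccc([C:9]2=[CH:1][CH2:6][C:5](=O)[CH:3]=[CH:4]2)c1`. The step drawn here, read from left to right, is a six-electron ring closure of a dienylketene to a cyclohexa-2,4-dienone.

In the starting molecule C9 carries three things: the aryl group, a vinyl group made up of C1 and C6, and a double bond to C4. C1 bears one hydrogen, and C6, the open end of the vinyl group, bears two. C4 and C3 each bear one hydrogen and are joined by a bond drawn single. C3 is double-bonded to C5, and C5 is double-bonded to its oxygen, which completes the ketene unit. C5 carries no hydrogen, only C3 and that oxygen. The two atoms that meet, C5 and C6, are thus the two ends of the chain of six carbons running C6, C1, C9, C4, C3, C5. The methoxy group and the aryl ring take no part in the bond changes as drawn.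

The one new bond is C5-C6, and nothing breaks outright. The remaining five bonds change order: C5-C3 drops to a single bond, C4-C9 drops to a single bond, C1-C6 drops to a single bond, C3-C4 rises to a double bond, and C9-C1 rises to a double bond.

The product has a new six-membered ring of carbon atoms. In it C5 bears a ketone oxygen, C6 is a methylene carrying its two hydrogens, and C9 bears the aryl group. No atom enters or leaves, so reactant and product are isomers.

B3LYP-D3(BJ)/def2-SVP for energies, geometries and harmonic frequencies alike, an ideal gas at 298.15 K and 1 atm; in this class one molecule passes through the saddle point, and barriers count from the minimum at the reactant end of the path. Added here are the changes in zero-point energy and thermal enthalpy and the entropy term, which is minus the temperature times the change in entropy. A correction of +1.1 kcal/mol leads from 6.8 kcal/mol in electronic energy to 7.9 kcal/mol in free energy. One molecule keeps its translation and nearly all its rotation: the entropy term alone comes to +1.9 kcal/mol. In the 53 reactions counted for this class the median correction is +1.0 kcal/mol, four in five from +0.6 kcal/mol to +1.2 kcal/mol; here it lies inside that range. Adding 1.0 kcal/mol to the electronic barrier of each of these reactions gave the one in free energy to within 0.4 kcal/mol in at least four cases in five: the margin to keep. For this reaction the sum is 7.8 kcal/mol, the computed barrier 7.9 kcal/mol: a gap of 0.1 kcal/mol, inside the margin.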